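On seeing `[H]/N=[CH:9]\[O:6][C:2](/C=N/[H])=[N:3]/[H]` beside `[H]/N=[CH:9]\[NH:3][C:2](=[O:6])/C=N/[H]`, the forecaster thought of a group that moves from oxygen to nitrogen. The forecaster pictured N3 as the attacking atom and C9 as the carbon under attack. In its view O6 would become the carbonyl oxygen of the product.

What do the drawn structures demand? The whole change is `[H]/N=[CH:9]\[O:6][C:2](/C=N/[H])=[N:3]/[H]>>[H]/N=[CH:9]\[NH:3][C:2](/C=N/[H])=[O:6]`. C9-N3 forms and C9-O6 breaks. C2 holds both O6 and N3, so the reacting atoms C2, O6, C9 and N3 close a ring of four atoms at the transition state.

How high should the climb be? The forecaster reasoned that so small a ring would make the shift costly. It reasoned that N3 would have to bend its lone pair toward a carbon held on the same frame. The forecaster expected some relief from the unsaturated character of C9, and it expected the imine nitrogen on C9 to take up part of the developing charge. It also thought that the release of energy on going from reactant to product would help.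

Where should the transition state lie, and how long should the two partial bonds be? The forecaster argued that the small ring would force the two partial bonds toward like lengths. It guessed that the forming bond would be the shorter of the two. It concluded that the transition state would be central.

What does the geometry look like? On the reactant side the calculation gives C9-O6 measuring 1.38 Å at the reactant end of the path, and on the product side it gives C9-N3 measuring 1.41 Å at the product end of the path. The saddle point shows 1.92 Å for C9-N3 and 1.84 Å for C9-O6 at the transition state. The guess that the forming bond would be the shorter of the two did not hold. According to the calculation, the path runs in one stage.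

How far have the two bonds changed there? A word on terms is needed: by bond order is meant the Wiberg bond order in the IAO basis, by charge the IAO charge, at B3LYP-D3(BJ)/def2-SVP. The calculation gives C9-N3 with a bond order of 0.43 at the transition state and C9-O6 with a bond order of 0.43. Within the frame it gives C2-O6 with a bond order of 1.32 and C2-N3 with a bond order of 1.56. In terms of progress, C9-N3 has covered 39% of the way to its product bond order, and C9-O6 has covered 56% of the way to its product bond order. On average the two forming and breaking bonds stand at 48% of their change in bond order.

Does charge build up on the ring atoms? For oxygen the calculation gives O6 with a charge of -0.33 e at the reactant end of the path and then O6 with a charge of -0.44 e at the transition state. For nitrogen it gives N3 with a charge of -0.46 e at the reactant end of the path and then N3 with a charge of -0.44 e at the transition state.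

How high is the barrier? For the energies, the level is ωB97M-V/def2-TZVP//B3LYP-D3(BJ)/def2-SVP in the gas phase and the energies are given in electronic energy, unless something else is named; a barrier is counted from the minimum at the reactant end of the path. The calculation gives a barrier of 36.2 kcal/mol in electronic energy above the minimum at the reactant end of the path at ωB97M-V/def2-TZVP//B3LYP-D3(BJ)/def2-SVP in the gas phase. Across the methods, the same saddle point gives a barrier in electronic energy above the minimum at the reactant end of the path in the gas phase of 35.3 kcal/mol at B3LYP-D3(BJ)/def2-SVP, 38.6 kcal/mol at M06-2X/def2-TZVP and 36.2 kcal/mol at ωB97M-V/def2-TZVP. For the step as a whole the calculation gives a reaction energy of -18.8 kcal/mol in electronic energy between the minima at the two ends of the path at ωB97M-V/def2-TZVP//B3LYP-D3(BJ)/def2-SVP in the gas phase.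

What became of each guess? On the height: the blind forecast of 33.0 kcal/mol for the barrier in electronic energy above the minimum at the reactant end of the path at ωB97M-V/def2-TZVP//B3LYP-D3(BJ)/def2-SVP in the gas phase came out 3.2 kcal/mol too low. On the new bond: the blind forecast of 1.85 Å for C9-N3 at the transition state came out 0.07 Å too short, which counts as a hit. On the old bond: the forecast of 1.95 Å for C9-O6 came out 0.11 Å too long, which counts as a hit. On the place along the path: the blind forecast that the transition state would be central holds: the transition state is central.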